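`C=[C:3]([O:8]C)[CH2:4][C:5](=C)C`

What happens in this step, and how high is its barrier?

Start with the ring of four reacting atoms at the saddle point, C3, C4, C5 and O8, in which every bond change of this reaction takes place: `C=[C:3]([O:8]C)[CH2:4][C:5](=C)C>>C=[C:3]=[CH2:4].C=[C:5](C)[O:8]C`. The steps classed with this one are steps that start from one molecule, taken from two public data sets and computed anew; they share one pattern of bonds with it: a carbon-oxygen bond forms, a carbon-carbon bond breaks, a carbon-oxygen bond breaks and a carbon-carbon single bond becomes a double bond. In the steps of one class the same bonds change and the same ones share an atom; the members have at most 10 non-hydrogen atoms.

Now to this molecule. The reactant `C=[C:5](C)[CH2:4][C:3](=C)[O:8]C` is an open chain of five carbons with a carbon-carbon double bond at each end and a methylene, C4, between C3 and C5. C3 carries a methoxy group through O8 and a double bond to a terminal methylene. C5 carries a methyl group and a double bond to the other terminal methylene. O8 is bonded to C3 and to its own methyl carbon, and in the reactant it has no bond to C5. In the step, C3-O8 breaks and C5-O8 forms. C5-C4 breaks as well, and this cuts the chain into two molecules. C3-C4 rises to a double bond. The piece of the chain with C3 and C4 is allene, `C=[C:3]=[CH2:4]`, in which C3 bears two double bonds, one to C4 and one to its terminal methylene. The other product is `C=[C:5](C)[O:8]C`, in which C5 bears O8 in the place of C4.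

The two barriers are taken from the minimum at the reactant end of the path; one level serves throughout, B3LYP-D3(BJ)/def2-SVP, for geometries and harmonic frequencies too; free energies are for an ideal gas at 1 atm, 298.15 K; in this class one molecule passes through the saddle point. To the electronic barrier are added the changes in zero-point energy and thermal enthalpy and the entropy term, which is minus the temperature times the change in entropy. In electronic energy the barrier is 97.6 kcal/mol, in free energy 94.8 kcal/mol: this step's correction comes to -2.8 kcal/mol. The class is counted over 325 steps: their median correction is -2.8 kcal/mol, and four in five of them fall between -4.6 kcal/mol and -1.5 kcal/mol; the step told here lies inside that range. On a further step of the class take 2.8 kcal/mol off the electronic barrier and keep a margin of 1.8 kcal/mol: that held in at least four of five counted steps. For this step the median correction gives 94.8 kcal/mol, the computed barrier 94.8 kcal/mol: a gap of 0.0 kcal/mol, inside the margin.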